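`FC(F)(F)C[C:4](CC(F)(F)F)=[O+:7][O-:3]`

The bond to make is C4-O3, and C4-O7 drops to a single bond, in `FC(F)(F)C[C:4](CC(F)(F)F)=[O+:7][O-:3]>>FC(F)(F)C[C:4]1(CC(F)(F)F)[O:3][O:7]1`. Nothing has to break outright: the two oxygens are joined on both sides of the arrow. C4 carries two trifluoroethyl groups, and neither of them takes part. On the left O7 bears a formal positive charge and O3 a formal negative one; on the right both charges are gone. The product is a neutral three-membered ring of one carbon and two oxygens.

The step drawn here, read from left to right, is a closure of a carbonyl oxide to a dioxirane.

The saddle point and the minima on both sides were optimised at B3LYP-D3(BJ)/def2-SVP, and every other level here is a single point on those geometries. A chemist planning around this step has plain questions. How high is the barrier to closing the ring? What does each level give for it? And what does the ring come to against the open form?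

Unless something else is named, an energy here is an electronic energy at B3LYP-D3(BJ)/def2-SVP in the gas phase, and a barrier is counted from the reactant at its lowest located minimum. For the climb to the saddle point, the geometry's own level gives a barrier in electronic energy above the reactant at its lowest located minimum at B3LYP-D3(BJ)/def2-SVP in the gas phase that comes to 24.2 kcal/mol. The first single point, which keeps the same functional name and changes the basis set, yields a barrier in electronic energy above the reactant at its lowest located minimum at B3LYP-D3(BJ)/def2-TZVP//B3LYP-D3(BJ)/def2-SVP in the gas phase that comes to 22.9 kcal/mol. The second single point, with another functional on that same basis set, yields a barrier in electronic energy above the reactant at its lowest located minimum at M06-2X/def2-TZVP//B3LYP-D3(BJ)/def2-SVP in the gas phase that comes to 24.3 kcal/mol.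

Now the far end of the path, the closed ring against the open form. The geometry's own level gives a reaction energy of -21.8 kcal/mol in electronic energy between the separate, relaxed molecules of the two sides at B3LYP-D3(BJ)/def2-SVP in the gas phase. The first single point yields a reaction energy of -20.3 kcal/mol in electronic energy between the separate, relaxed molecules of the two sides at B3LYP-D3(BJ)/def2-TZVP//B3LYP-D3(BJ)/def2-SVP in the gas phase. The second yields a reaction energy of -28.8 kcal/mol in electronic energy between the separate, relaxed molecules of the two sides at M06-2X/def2-TZVP//B3LYP-D3(BJ)/def2-SVP in the gas phase.

Back to the barrier, this time with each single point set against the level of the geometry. For the first of them, going from B3LYP-D3(BJ)/def2-SVP to B3LYP-D3(BJ)/def2-TZVP//B3LYP-D3(BJ)/def2-SVP, in electronic energy in the gas phase, lowers the barrier, counted from the reactant at its lowest located minimum, by 1.3 kcal/mol. For the second, going from B3LYP-D3(BJ)/def2-SVP to M06-2X/def2-TZVP//B3LYP-D3(BJ)/def2-SVP, in electronic energy in the gas phase, moves the barrier, counted from the reactant at its lowest located minimum, by 0.1 kcal/mol, which counts as about the same.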